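`CC[C:5]#[N+:1][CH2-:7].C1[CH:9]=[CH:3]1`

Which bonds have to be made and broken among C5, C7, C3 and C9 in `CC[C:5]#[N+:1][CH2-:7].C1[CH:9]=[CH:3]1>>CC[C:5]1=[N:1][CH2:7][C@@H:3]2C[C@H:9]12`? As drawn, from left to right, this step is a 1,3-dipolar cycloaddition of a nitrile ylide to an alkene.

What are the two molecules on the left? `[CH2-:7][N+:1]#[C:5]CC` is the nitrile ylide: C5 bears an ethyl group and is triply bonded to the cationic N1, and N1 carries C7, a methylene end with the formal negative charge. `[CH:3]1=[CH:9]C1` is cyclopropene: C9 and C3 are joined by the double bond, each bears one hydrogen, and a ring methylene links them.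

What changes between the two sides? C5-C9 forms, and C7-C3 forms. C9-C3 drops to a single bond. No bond breaks. The triple bond of the ylide becomes a double bond, and both formal charges are gone.

What stands on the right? `CC[C:5]1=[N:1][CH2:7][C@@H:3]2C[C@H:9]12` is one neutral bicyclic molecule: a five-membered ring of C5, N1, C7, C3 and C9, fused through C3 and C9 to a three-membered ring.

Electronic energies in the gas phase are used throughout; by reaction energy is meant the difference between the separate, relaxed molecules of the two sides; only the level of the energy changes: the geometries are those of B3LYP-D3(BJ)/def2-SVP. This step's reaction energy reads -101.2 kcal/mol at M06-2X/def2-TZVP and -105.5 kcal/mol at ωB97M-V/def2-TZVP; the shift is -4.3 kcal/mol. In this class, with 262 steps counted, the median shift is -3.8 kcal/mol and eight of ten fall between -4.3 kcal/mol and -3.4 kcal/mol; this step is among those counted and lies at the lower end of that span. With a further step of this class in hand, its reaction energy at M06-2X/def2-TZVP less 3.8 kcal/mol stands for the one at ωB97M-V/def2-TZVP, with a margin of 0.5 kcal/mol (how far the span above reaches from its median); the margin is on the shift between the two levels alone, not on how accurate either level is. This step by the rule: -101.2 kcal/mol less 3.8 kcal/mol comes to -105.0 kcal/mol; at ωB97M-V/def2-TZVP the calculation gives -105.5 kcal/mol; the difference, 0.5 kcal/mol, is inside the margin.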